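What sits around the reacting atoms in `CO/[CH:8]=[CH:5]/[CH:3]=[CH2:7].C[C:2](c1ccco1)=[S:9]>>CO[C@@H:8]1[CH:5]=[CH:3][CH2:7][C@:2](C)(c2ccco2)[S:9]1`, and what barrier does this step have?

Let us take it from the drawing. In the diene `[CH2:7]=[CH:3]/[CH:5]=[CH:8]/OC`, a methoxy group and one hydrogen sit on C8, one end of the chain C8, C5, C3, C7. C7, at the other end, is a methylene end, and C5 and C3 each bear one hydrogen. In the thioketone `C[C:2](=[S:9])c1ccco1`, C2 is double-bonded to the sulfur S9 and carries a methyl group and a furan ring, joined through the ring carbon next to the ring oxygen. As drawn, from left to right, this step is a hetero-Diels-Alder reaction of a diene with a thiocarbonyl compound. Two bonds form: C7-C2 and C8-S9. C2-S9 drops to a single bond, C7-C3 and C5-C8 each drop to a single bond, and C3-C5 rises to a double bond. The product `CO[C@@H:8]1[CH:5]=[CH:3][CH2:7][C@:2](C)(c2ccco2)[S:9]1` has a new six-membered ring of one sulfur and five carbons, in which C2 bears S9, C7, the methyl group and the furan ring, and C8 bears S9, the methoxy group and one hydrogen.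

Geometries from B3LYP-D3(BJ)/def2-SVP; on them electronic energies in the gas phase, barriers from the separated molecules. This step's barrier is 7.2 kcal/mol at B3LYP-D3(BJ)/def2-SVP and 12.3 kcal/mol at ωB97M-V/def2-TZVP: it moves by +5.1 kcal/mol. The moves of 148 steps computed alike in its class have the median +6.1 kcal/mol; eight of ten moves range from +3.9 kcal/mol to +7.2 kcal/mol: this step lies inside that span. The class's median added to the barrier at B3LYP-D3(BJ)/def2-SVP estimates the barrier at ωB97M-V/def2-TZVP for a next step computed alike, 2.2 kcal/mol being the allowance: in the class itself that held for eight of ten or more of the steps. 5.1 kcal/mol is this step's miss with nothing added, 1.0 kcal/mol its miss with the median added (7.2 kcal/mol gives 13.3 kcal/mol, against 12.3 kcal/mol at ωB97M-V/def2-TZVP); the second is within the allowance. This step is itself among the 148 steps counted.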